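`C[SiH:7](C)[C:9](c1cccc(Cl)c1)=[O:2]`

As drawn, the carbonyl carbon C9 carries three groups: the oxygen O2 through a double bond, a benzene ring with a chlorine meta to the point of attachment, and the silicon Si7. Si7 in turn bears two methyl groups and one hydrogen. In the reactant, Si7 and O2 are both bonded to C9 and share no bond with each other. The reaction as drawn is `C[SiH:7](C)[C:9](c1cccc(Cl)c1)=[O:2]>>C[SiH:7](C)[O:2][C:9]c1cccc(Cl)c1`. On the right-hand side, Si7 sits on O2, and C9 has only two bonded neighbours, O2 and the ring. Si7-O2 forms and Si7-C9 breaks, while C9-O2 drops to a single bond. The ring, the chlorine, the methyl groups and the hydrogen on silicon stay where they are. The step drawn here, read from left to right, is a 1,2-shift of silicon from carbon to oxygen in an acylsilane.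

How high does the saddle point between these two ends lie? Does that height stay the same when the method or the medium changes? Where does the step end, relative to its start? One saddle point can be quoted as several numbers, each correct for its own convention, so the convention comes first. Unless something else is named, an energy here is an electronic energy at ωB97M-V/def2-TZVP on geometries from B3LYP-D3(BJ)/def2-SVP in the gas phase, and a barrier is counted from the reactant at its lowest located minimum. For the passage of silicon from C9 to O2, the calculation gives a 29.5 kcal/mol barrier in electronic energy above the reactant at its lowest located minimum at ωB97M-V/def2-TZVP//B3LYP-D3(BJ)/def2-SVP in the gas phase.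

The structures can stay fixed while the energy alone is evaluated by other methods. With the saddle point and the minima on both sides kept as optimised at B3LYP-D3(BJ)/def2-SVP, the barrier in electronic energy above the reactant at its lowest located minimum in the gas phase comes to 36.5 kcal/mol at B3LYP-D3(BJ)/def2-SVP, 32.9 kcal/mol at B3LYP-D3(BJ)/def2-TZVP, 32.1 kcal/mol at PBE0-D3(BJ)/def2-TZVP and 29.5 kcal/mol at ωB97M-V/def2-TZVP. Two of these values can also be read against the level on which the structures were optimised. In the calculation, in electronic energy in the gas phase, the change from B3LYP-D3(BJ)/def2-SVP to B3LYP-D3(BJ)/def2-TZVP//B3LYP-D3(BJ)/def2-SVP lowers the barrier, counted from the reactant at its lowest located minimum, by 3.6 kcal/mol. Alongside it, in electronic energy in the gas phase, the change from B3LYP-D3(BJ)/def2-SVP to PBE0-D3(BJ)/def2-TZVP//B3LYP-D3(BJ)/def2-SVP lowers the barrier, counted from the reactant at its lowest located minimum, by 4.4 kcal/mol.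

The medium is varied last, in four continuum treatments. First, going from the gas phase to a conductor-like polarizable continuum model of acetonitrile at B3LYP-D3(BJ)/def2-SVP, in electronic energy, raises the barrier, counted from the reactant at its lowest located minimum, by 1.2 kcal/mol. Second, going from the gas phase to the SMD (solvation model based on density) continuum model of acetonitrile at B3LYP-D3(BJ)/def2-SVP, in electronic energy, moves the barrier, counted from the reactant at its lowest located minimum, by 0.8 kcal/mol, which counts as about the same. Third, going from the gas phase to a conductor-like polarizable continuum model of toluene at B3LYP-D3(BJ)/def2-SVP, in electronic energy, moves the barrier, counted from the reactant at its lowest located minimum, by 0.7 kcal/mol, which counts as about the same. Fourth, going from the gas phase to the SMD (solvation model based on density) continuum model of toluene at B3LYP-D3(BJ)/def2-SVP, in electronic energy, moves the barrier, counted from the reactant at its lowest located minimum, by 0.5 kcal/mol, which counts as about the same.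

That leaves the far end of the path, the structure with Si7 on O2 and C9 bonded to two neighbours. The path has a 30.8 kcal/mol reaction energy in electronic energy between the minima at the two ends of the path at B3LYP-D3(BJ)/def2-SVP in the gas phase. The step has a 24.1 kcal/mol reaction energy in electronic energy between the minima at the two ends of the path at ωB97M-V/def2-TZVP//B3LYP-D3(BJ)/def2-SVP in the gas phase.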